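`Fc1c[c:2]([F:8])[c:5](-[n:3]2[c:7]([CH3:4])nc3c(cnn3-c3ccccc3)[c:10]2=[O:9])[cH:6]c1`

A pyrazole ring fused to a pyrimidinone ring forms the core of this molecule, a phenyl ring hangs from a pyrazole nitrogen, and a fluorinated benzene ring hangs from N3 of the pyrimidinone: `Fc1c[c:2]([F:8])[c:5](-[n:3]2[c:7]([CH3:4])nc3c(cnn3-c3ccccc3)[c:10]2=[O:9])[cH:6]c1`. The origin of both geometries and energies is a neural network potential, OrbMol v2. The pyrimidinone nitrogen N3 and the benzene carbon C5 share the single bond that carries the motion, and each ring swings about it as a unit while every bond stays in place. The step is a biaryl-type turn through the plane. Around the axis the atoms form flanking pairs: C7 and C10 belong to the pyrimidinone ring and are both bonded to N3, whereas C2 and C6 belong to the benzene ring and are both bonded to C5. Next to the axis, C2 bears a fluorine, C6 bears a hydrogen, C7 bears a methyl group and C10 bears a carbonyl oxygen. A further fluorine sits across the benzene ring from C5, and the phenyl ring lies at the far end of the core; both stand away from the axis. The methyl group on C7 carries H4, C6 carries H6, the carbonyl oxygen on C10 is O9, and the fluorine on C2 is F8; these labels mark the atoms to follow. Going through the plane brings C7 past C6 and C10 past C2.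

The drawing leaves the rest open. How far must the rings swing from their resting arrangement? How tight do the contacts become on each side of the axis? Does the angle at N3 open, and does the axis itself stretch? What does the passage cost in energy, and where does it end?

The torsions come first, read along the turn. The twist about N3-C5 goes from about 80° before the turn to 4° at the transition state and to about 80° after the turn. The torsion C7-N3-C5-C2 is -179° in the transition state. The same calculation supplies every figure that follows. The potential aims to copy ωB97M-V in def2-TZVPD. The contacts come next, taken side by side. At the transition state, where C7 meets C6, H4···H6 is down to 2.05 Å. Where C10 passes C2, the nearest approach is O9···F8 at 2.43 Å. The atoms around the axis answer in their turn. The angle C10-N3-C5 reads 122° in the transition structure, against 116° before the turn and 116° after the turn. N3-C5 stays at 1.43 Å throughout. The energies complete the account. Gas-phase electronic energy is meant, counted from the starting minimum. The turn costs a climb of 29.4 kcal/mol to the saddle point. The barrier comes from one starting conformer. The end lies at 0.0 kcal/mol against the start, which counts as level. The passage with C7 facing C2 was not computed.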